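One look at the structures started the forecaster's thinking, and it can start yours too. Here they are: `C[CH:4](N)[C:2](C)(C)[N:6]=[C:3]=N>>[H]/N=[C:3](\[N:6]=[C:2](C)C)[CH:4](C)N`.

What came to mind? The forecaster thought of an intramolecular alkyl shift across a single nitrogen. Read the labels with me. C4 carries a methyl and an amino group and is bonded to C2, which also holds two methyl groups and N6. In the product C4 is bonded to C3, the central carbon of the carbodiimide in the reactant. So C4-C3 forms and C4-C2 breaks, C2-N6 rises to a double bond and C3-N6 drops to a single bond.

How hard should that be? The forecaster pictured a four-membered arrangement with C4 bridging C2 and C3. It reasoned that the shift should be costly, because C4 would have to keep its bonding orbital pointed at both partners in a tight ring and the carbodiimide would have to bend strongly. What might soften the cost? The forecaster thought the amino lone pair would ease the positive character that should develop on C4 as the C4-C2 bond loosens. It argued that the two methyl groups on C2 would help the emerging imine carbon, and that the electrophilic central carbon would be an eager acceptor. And the look of the transition state? The forecaster reasoned that the ring would keep the two partial bonds comparable in length. It concluded that the transition state should be central. It then guessed a barrier and a length for each of the two partial bonds.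

Now you can turn to the calculation, and you begin with the bond that goes. The optimised reactant has C4-C2 measuring 1.56 Å at the reactant end of the path. The transition state in the calculation has C4-C2 measuring 2.16 Å at the transition state. The forecast of 2.15 Å for C4-C2 was 0.01 Å too short, which counts as a hit.

What about the bond that arrives? The optimised product has C4-C3 measuring 1.53 Å at the product end of the path, and the transition state has C4-C3 measuring 1.99 Å at the transition state. The forecast of 2.10 Å for C4-C3 was 0.11 Å too long, which counts as a hit.

How high is the climb? Barriers are counted from the minimum at the reactant end of the path; unless something else is named they are given in electronic energy, in the gas phase, at ωB97M-V/def2-TZVP//B3LYP-D3(BJ)/def2-SVP. In the calculation, the barrier in electronic energy above the minimum at the reactant end of the path in the gas phase, always with the saddle point and the minima on both sides as optimised at B3LYP-D3(BJ)/def2-SVP, comes to 85.0 kcal/mol at B3LYP-D3(BJ)/def2-SVP, 86.1 kcal/mol at M06-2X/def2-TZVP and 85.1 kcal/mol at ωB97M-V/def2-TZVP. The blind forecast of 40.0 kcal/mol for the barrier in electronic energy above the minimum at the reactant end of the path at ωB97M-V/def2-TZVP//B3LYP-D3(BJ)/def2-SVP in the gas phase was 45.1 kcal/mol too low. The balance of the step comes to a -1.2 kcal/mol reaction energy in electronic energy between the minima at the two ends of the path at ωB97M-V/def2-TZVP//B3LYP-D3(BJ)/def2-SVP in the gas phase.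

Next, look at the bonds themselves. Bond orders are Wiberg bond orders in the IAO basis and charges are IAO charges, at B3LYP-D3(BJ)/def2-SVP. What does the transition state carry? You find a bond order of 0.45 for C4-C3 at the transition state and a bond order of 0.30 for C4-C2. For the two bonds between carbon and N6, you find a bond order of 1.07 for C2-N6 and a bond order of 1.48 for C3-N6.

How far have the bonds come? C4-C3 stands at 47% of its change in bond order, and C4-C2 stands at 69% of its change in bond order. On average the two forming and breaking bonds stand at 58% of their change in bond order, with a synchronicity of 0.81 at the transition state. As for the course of the path, along the path the bonds change in one stage. The blind forecast that the transition state would be central holds: the saddle point is central.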